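At the saddle point of `C1O[CH2:6][CH2:7][C@@H:4]1[OH:5]>>[H][H].C(O[CH:6]=[CH2:7])[CH:4]=[O:5]` the reacting atoms form a ring of six atoms: H5, H6, C6, C7, C4 and O5. The class of this step gathers steps that start from one molecule, drawn from two public data sets and recomputed at one level, in each of which, as here, a hydrogen-hydrogen bond forms, a carbon-carbon bond breaks, a carbon-hydrogen bond breaks, a hydrogen-oxygen bond breaks, a carbon-carbon single bond becomes a double bond and a carbon-oxygen single bond becomes a double bond. The class takes in which changing bonds share an atom and leaves out all else in a structure; in size the members go up to 8 non-hydrogen atoms.

What is the starting molecule? It is a saturated cyclic ether: a five-membered ring of four carbons and one oxygen. C4 carries the hydroxyl group, O5 with H5, and one further hydrogen. C6 stands next to the ring oxygen and carries H6 and a second hydrogen. C7 is the methylene group between C4 and C6. The fourth ring carbon, an unlabelled methylene group, links C4 to the ring oxygen.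

Which bonds change? Three bonds break in the same step: O5-H5, C6-H6 and the ring bond C4-C7. One new bond forms, H5-H6, between the hydroxyl hydrogen and the hydrogen from C6. C7-C6 rises to a double bond, and O5-C4 rises to a double bond.

What is new in the products? One is a hydrogen molecule. The other is an open chain with two new ends: an aldehyde group at C4, with O5 as its carbonyl oxygen, and a vinyl group on the ether oxygen, in which C6 bears one hydrogen and C7 is a methylene end.

In this class one molecule passes through the saddle point; its barriers here are measured from the minimum at the reactant end of the path, at B3LYP-D3(BJ)/def2-SVP, gas phase, on that level's own geometries and harmonic frequencies. Vibrations keep half a quantum each even at absolute zero: the zero-point energy; its change on the way to the saddle point goes into the barrier. For this step the calculation gives 77.0 kcal/mol in electronic energy and 68.9 kcal/mol with zero-point energy: its correction is -8.1 kcal/mol. In the 41 steps counted for this class the median correction is -7.3 kcal/mol, four in five from -8.4 kcal/mol to -6.2 kcal/mol; this step's correction lies inside that range. Taking 7.3 kcal/mol off the electronic barrier of each of these steps gave the one with zero-point energy to within 1.1 kcal/mol in at least four cases in five: the margin to keep. Tried on this step: 77.0 kcal/mol with 7.3 kcal/mol taken off comes to 69.7 kcal/mol; the calculation gives 68.9 kcal/mol: 0.8 kcal/mol off, inside the margin. On the same geometries the more reliable ωB97M-V/def2-TZVP gives this step an electronic barrier of 84.3 kcal/mol.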